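The bonds to be made and broken run between the labelled atoms of `CC(=O)[N-:2][N+:5](C)=[CH2:1].C[C:6]#[C:7]C=O>>CC(=O)[N:2]1[N:5](C)[CH2:1][C:6](C)=[C:7]1C=O`. The step drawn here, read from left to right, is a 1,3-dipolar cycloaddition of an azomethine imine to an alkyne. The azomethine imine `[CH2:1]=[N+:5](C)[N-:2]C(C)=O` carries C1, N2 and N5. Its terminal nitrogen N2 bears the formal negative charge and an acetyl group. Its neighbour N5 bears the formal positive charge and a methyl group, and is doubly bonded to C1, a methylene carbon. The alkyne `C[C:6]#[C:7]C=O` carries C6 and C7: C6 bears a methyl group and C7 an aldehyde group. Two bonds form. C1-C6 joins the methylene end of the azomethine imine to the methyl-bearing alkyne carbon, and N2-C7 joins the acetyl-bearing nitrogen to the aldehyde-bearing alkyne carbon. C1-N5 drops to a single bond, and C6-C7, triple as drawn in the alkyne, stands as a double bond in the product `CC(=O)[N:2]1[C:7](C=O)=[C:6](C)[CH2:1][N:5]1C`. The five-membered ring of that product holds N2, N5, C1, C6 and C7, and the product carries no formal charges. A solvent model enters by single points alone, on the geometries optimised in the gas phase; as its zero a barrier has the separated molecules; barriers are told in electronic energy, at B3LYP-D3(BJ)/def2-SVP. For this step the calculation gives a barrier of 4.7 kcal/mol in the gas phase and of 6.6 kcal/mol in a conductor-like polarizable continuum model of acetonitrile: a change of +1.9 kcal/mol. Looking at all 187 counted steps of this class, the shift of the barrier has +3.1 kcal/mol as its median and +1.7 kcal/mol to +5.7 kcal/mol as the span of eight in ten; this step is one of the counted; it lies within that span. When a further step of the class is taken up, add 3.1 kcal/mol to the value in the gas phase, and the result estimates that step's barrier in the conductor-like model of acetonitrile; that estimate has a margin of 2.6 kcal/mol, the farthest that the span runs from its median; such a margin leaves the continuum model's own error aside; more than half of the median shift is margin here (2.6 kcal/mol of 3.1 kcal/mol): the direction carries to a further step, the size much less so. With this step's own numbers the rule reads 4.7 kcal/mol plus 3.1 kcal/mol, or 7.8 kcal/mol; in the conductor-like model of acetonitrile the calculation finds 6.6 kcal/mol; the two lie 1.2 kcal/mol apart, inside the margin; the barrier in the gas phase, left as it is, lies 1.9 kcal/mol from the value computed in the conductor-like model of acetonitrile. With the geometries unchanged, a better level, ωB97M-V/def2-TZVP, gives this step a gas-phase barrier of 11.8 kcal/mol.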